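`C[C:1](C)=[C:7]([C:4](=O)NO)[NH2:3]`

In the reactant, C1 carries two methyl groups and is joined by a double bond to C7, while C7 carries the amino nitrogen N3 and the carbonyl carbon C4; besides its oxygen, C4 carries a nitrogen that bears a hydroxyl group. Neither end of the C1-C7 double bond carries a hydrogen, and N3 carries two. The step is drawn as `C[C:1](C)=[C:7]([C:4](=O)NO)[NH2:3]>>C[C:1](C)([C:4](=O)NO)[C-:7]=[NH2+:3]`. The class of this step gathers steps that start from one molecule, drawn from a public data set and recomputed at one level, in each of which, as here, a carbon-carbon bond forms, a carbon-carbon bond breaks, a carbon-nitrogen single bond becomes a double bond and a carbon-carbon double bond becomes a single bond. The sorting looks at the changing bonds and at which of them share an atom, at nothing beyond in the molecule; the members hold up to 10 non-hydrogen atoms.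

Between these two structures the carbonyl carbon C4 changes its carbon partner: C4-C1 forms and C4-C7 breaks. C7-N3 rises to a double bond, and C7-C1 drops to a single bond. At the saddle point C1, C4 and C7 form a three-membered ring, with N3 outside it. The reactant is drawn without formal charges. New in the product is a carbon with four carbon neighbours: C1 bears the two methyl groups, C4 and C7. C7 now bears only C1 and N3, has no hydrogen, and is drawn with a formal negative charge; N3, with its two hydrogens, is drawn with a formal positive charge.

Both barriers count from the minimum at the reactant end of the path, at B3LYP-D3(BJ)/def2-SVP in the gas phase, with geometries and harmonic frequencies of that level; in this class one molecule passes through the saddle point. A barrier with zero-point energy is the electronic barrier plus the change in the energy that vibrations retain at absolute zero. This step's barrier: 62.9 kcal/mol in electronic energy, 61.3 kcal/mol with zero-point energy; the correction is -1.6 kcal/mol. Among 110 steps of this class the correction runs from -2.6 kcal/mol to -1.6 kcal/mol in four cases of five, with -2.0 kcal/mol as its median; the step told here lies at the upper end of that range. A margin of 0.6 kcal/mol around the electronic barrier less 2.0 kcal/mol took in at least four in five of these steps: keep it for a further step. Here: 62.9 kcal/mol less 2.0 kcal/mol leaves 60.9 kcal/mol, against 61.3 kcal/mol computed: 0.4 kcal/mol apart, inside the margin.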